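`[H]/[N:1]=[N+](\C)[N:6]([CH2-:9])[C@@H:4](C)[NH2:8]`

Two bonds have to break, N6-C4 and H8-N8, and one new bond, N1-H8, has to form. The step is `[H]/[N:1]=[N+](\C)[N:6]([CH2-:9])[C@@H:4](C)[NH2:8]>>[H]/[N:8]=[CH:4]\C.CN([NH2:1])[N:6]=[CH2:9]`.

What do the drawn structures say about the reactant? In `[H]/[N:1]=[N+](\C)[N:6]([CH2-:9])[C@@H:4](C)[NH2:8]` the atom N6 carries three groups: the methylene carbon C9 with its formal negative charge, the carbon C4, and the positively charged nitrogen that is doubly bonded to N1. The carbon C4 bears a methyl group and the amino nitrogen N8, and H8 is one of the hydrogens on N8.

What becomes of the pieces? Once N6-C4 breaks, the molecule falls into two fragments. H8 is handed from N8 to N1. In `[H]/[N:8]=[CH:4]\C` the bond C4-N8 rises to a double bond, and in `CN([NH2:1])[N:6]=[CH2:9]` the bond C9-N6 rises to a double bond, while the bond from N1 to the methylated nitrogen drops to a single bond and N1 ends as an amino group. Both products are drawn free of formal charges.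

Where do the geometries come from? The saddle point and the minima on both sides of it were optimised at B3LYP-D3(BJ)/def2-SVP in the gas phase; each of the other levels is a single point on those structures. On the convention for the energies, what follows is electronic energy at B3LYP-D3(BJ)/def2-SVP in the gas phase wherever nothing else is named, with each barrier counted from the minimum at the reactant end of the path.

How does the barrier of this step answer to a change of level? Which way does each change go, and by how much?

The dispersion term is left off to begin with: set against B3LYP-D3(BJ)/def2-SVP, B3LYP/def2-SVP//B3LYP-D3(BJ)/def2-SVP moves the barrier, counted from the minimum at the reactant end of the path, by 0.4 kcal/mol, which counts as about the same, both in electronic energy in the gas phase.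

Next in line is another level with another basis set: set against B3LYP-D3(BJ)/def2-SVP, M06-2X/def2-TZVP//B3LYP-D3(BJ)/def2-SVP raises the barrier, counted from the minimum at the reactant end of the path, by 2.2 kcal/mol, both in electronic energy in the gas phase.

For the third change, set against B3LYP-D3(BJ)/def2-SVP, ωB97M-V/def2-TZVP//B3LYP-D3(BJ)/def2-SVP raises the barrier, counted from the minimum at the reactant end of the path, by 1.7 kcal/mol, both in electronic energy in the gas phase.

How high, then, is the barrier itself at each level? In the same order, with the saddle point and the minima on both sides kept as optimised at B3LYP-D3(BJ)/def2-SVP, the barrier in electronic energy above the minimum at the reactant end of the path in the gas phase comes to 10.6 kcal/mol at B3LYP-D3(BJ)/def2-SVP, 10.2 kcal/mol at B3LYP/def2-SVP, 12.8 kcal/mol at M06-2X/def2-TZVP and 12.3 kcal/mol at ωB97M-V/def2-TZVP.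

What does the fragmentation set free between the two ends of the path? The optimisation level yields a reaction energy of -31.3 kcal/mol in electronic energy between the minima at the two ends of the path at B3LYP-D3(BJ)/def2-SVP in the gas phase. Next stands a reaction energy of -34.4 kcal/mol in electronic energy between the minima at the two ends of the path at B3LYP/def2-SVP//B3LYP-D3(BJ)/def2-SVP in the gas phase. The third entry is a reaction energy of -32.3 kcal/mol in electronic energy between the minima at the two ends of the path at M06-2X/def2-TZVP//B3LYP-D3(BJ)/def2-SVP in the gas phase. The series closes with a reaction energy of -34.7 kcal/mol in electronic energy between the minima at the two ends of the path at ωB97M-V/def2-TZVP//B3LYP-D3(BJ)/def2-SVP in the gas phase.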